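Student: How high is the barrier when these two molecules close to the ring, and what does the transition state look like?

Tutor: Let us begin where a forecaster began who saw only the drawn structures. The forecaster thought at once of a cycloaddition that should close both new bonds in a single ring-shaped transition state. It reasoned that the oxygen end of the one molecule and the terminal methylene of the other should be the better matched pair. The oxygen-to-carbon contact was therefore expected to be the shorter of the two partial bonds, and the carbon-to-carbon contact was expected to be the longer one. For the barrier, the forecaster reasoned that two small molecules with an unsubstituted alkene end should meet without great cost. It thought that the starting complex of the two would itself be stabilised, and that this should push the barrier up somewhat. Finally, the forecaster argued that the reaction should release energy, since two new sigma bonds would replace pi bonding. The transition state should then come before the midpoint, with both partial bonds expected to be longer than their final lengths.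

Now to the structures themselves, and to names for them: partner A is `[CH2:1]=[N+:5]([O-:2])CC`, which bears C1, O2 and N5, and partner B is `[CH2:6]=[CH:9]C(N)=O`, which bears C6 and C9. The whole change reads `CC[N+:5](=[CH2:1])[O-:2].NC(=O)[CH:9]=[CH2:6]>>CC[N:5]1[CH2:1][C@@H:9](C(N)=O)[CH2:6][O:2]1`. As drawn, C1-C9 forms and O2-C6 forms, and the product `CC[N:5]1[CH2:1][C@@H:9](C(N)=O)[CH2:6][O:2]1` holds a ring of five atoms in which the nitrogen and the oxygen are neighbours. The amide group stays on C9 and the ethyl group stays on N5.

Take the geometry of the saddle point next, which is of the exo kind, with the amide carbonyl group s-trans to the reacting C9-C6 double bond. For the carbon-carbon contact the optimised structure has a C1-C9 distance of 2.21 Å at the transition state, against a C1-C9 distance of 1.54 Å at the product end of the path. On this length, the blind forecast of 2.30 Å for C1-C9 at the transition state is 0.09 Å longer than the calculated value and counts as a hit. The other contact shows an O2-C6 distance of 2.03 Å, to be set beside an O2-C6 distance of 1.42 Å at the product end of the path. The blind forecast of 2.12 Å for O2-C6 at the transition state is 0.09 Å longer than the calculated value and counts as a hit.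

How far have the bonds come at that point? A word on the measures is needed here: bond orders are Wiberg bond orders in the IAO basis and charges are IAO charges, at B3LYP-D3(BJ)/def2-SVP. By that measure C1-C9 has made 38% of its change in bond order at the transition state, and O2-C6 has made 41% of its change in bond order. Within partner A and partner B the old bonds answer with a bond order of 1.39 for C1-N5 and a bond order of 1.47 for C9-C6. Along the way along the path O2-C6 and C1-C9 change together, and the path has a single stage. Regarding the place of the saddle point on the path: the blind forecast that the transition state would be early holds: this is an early transition state.

What remains is your question on the energy, and it needs a convention: barriers are counted from the complex of the two partners; unless something else is named they are given in electronic energy, in the gas phase, at ωB97M-V/def2-TZVP//B3LYP-D3(BJ)/def2-SVP. The ring closure comes with a reaction energy of -28.2 kcal/mol in electronic energy between the minima at the two ends of the path at ωB97M-V/def2-TZVP//B3LYP-D3(BJ)/def2-SVP in the gas phase. For the climb, the calculation arrives at a barrier in electronic energy above the complex of the two partners at ωB97M-V/def2-TZVP//B3LYP-D3(BJ)/def2-SVP in the gas phase that comes to 17.2 kcal/mol. As to that height, the blind forecast of 16.0 kcal/mol for the barrier in electronic energy above the complex of the two partners at ωB97M-V/def2-TZVP//B3LYP-D3(BJ)/def2-SVP in the gas phase lies 1.2 kcal/mol under the calculated value and counts as a hit.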